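Two bonds have to form in `C=C[C:9]#[N+:4][O-:8].C1CC[C:3](=[O:6])C1>>C=C[C:9]1=[N:4][O:8][C:3]2(CCCC2)[O:6]1`: C9-O6 and O8-C3. No bond has to break outright: every pair of atoms joined on the left stays joined on the right. I read the left side. C9 carries the vinyl group and is drawn triple to N4. N4 bears the plus charge. O8 sits on N4 and bears the minus charge. C3 is the carbonyl carbon of the ketone, drawn double to O6, and it stands in a ring of five carbons. Now the right side. O8 is bonded to C3, and O6 is bonded to C9. So C9, N4, O8, C3 and O6 make a new ring of five atoms. C3 now belongs to two rings. Both formal charges are gone. O6-C3 drops to a single bond. C9-N4 is drawn double. N4-O8 is drawn single on both sides. I count neighbours to be sure. C3 has three on the left: O6 and two ring carbons. On the right it has four: O6, O8 and two ring carbons. C9 has two on the left, the vinyl carbon and N4. On the right it has three: the vinyl carbon, N4 and O6. As drawn, from left to right, this step is a 1,3-dipolar cycloaddition of a nitrile oxide to a carbonyl group.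

That settles the drawing. Next I need the footing for every number on this path. The level is B3LYP-D3(BJ)/def2-SVP in the gas phase, the energies are given in electronic energy and a barrier is counted from the complex of the two partners, unless something else is named. Bond orders are Wiberg bond orders in the IAO basis.

I take the path from the reactant end. Where does the transition state lie? The transition state is reached at 39% of the stretch of the path in which the bonds change. I stop there and look at the two new bonds, C9-O6 and O8-C3. Once 39% of the stretch of the path in which the bonds change lies behind, the electronic energy at B3LYP-D3(BJ)/def2-SVP in the gas phase has come to 19.6 kcal/mol above the complex of the two partners; C9-O6 measures 1.92 Å (bond order 0.34), O8-C3 measures 2.19 Å (0.27). How high is the barrier? The calculation gives a 19.6 kcal/mol barrier in electronic energy above the complex of the two partners at B3LYP-D3(BJ)/def2-SVP in the gas phase. The second level of theory gives a 19.7 kcal/mol barrier in electronic energy above the complex of the two partners at ωB97M-V/def2-TZVP//B3LYP-D3(BJ)/def2-SVP in the gas phase. Is this transition state early or late? Early or late is judged here by the bond orders: on average the two forming bonds have come 31% of their way at the transition state (early under 40%, late over 60%), which makes it early; the place on the way, in per cent of the stretch, is a second measure. I note that and walk on. The path has a single stage.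

I go on toward the right side of the drawing and look again at C9-O6 and O8-C3. Once 99% of the stretch of the path in which the bonds change lies behind, the electronic energy at B3LYP-D3(BJ)/def2-SVP in the gas phase has come to 18.8 kcal/mol below the complex of the two partners; C9-O6 measures 1.38 Å (bond order 1.01), O8-C3 measures 1.55 Å (0.85). The path goes on beyond the point at 99% of that stretch: the energy there is still 3.0 kcal/mol above the minimum at the product end of the path. The calculation finds a reaction energy of -21.8 kcal/mol in electronic energy between the minima at the two ends of the path at B3LYP-D3(BJ)/def2-SVP in the gas phase. B3LYP-D3(BJ)/def2-SVP puts this step's reaction energy too high: on the same geometries ωB97M-V/def2-TZVP gives -31.7 kcal/mol.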